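`C[CH2:8][OH:5].C[C@H](C1CCC1)[CH:9]=[O:7]>>C[CH:8]=[O:5].C[C@H](C1CCC1)[CH2:9][OH:7]`

`C[CH2:8][OH:5].COC(=O)C[C@H](C)[CH:9]=[O:7]>>C[CH:8]=[O:5].COC(=O)C[C@H](C)[CH2:9][OH:7]`

As drawn, from left to right, either reaction is an uncatalysed transfer of two hydrogens from an alcohol to a carbonyl group.

Same in both: ethanol meets an aldehyde, and the reacting atoms carry the same labels. In ethanol, C8 is the carbon bearing the hydroxyl group and holds H8; O5 is the hydroxyl oxygen and holds H5. In the aldehyde, C9 is the carbonyl carbon and O7 the carbonyl oxygen. Two bonds form, H8-C9 and H5-O7; two break, H8-C8 and O5-H5. C8-O5 rises to a double bond and C9-O7 drops to a single bond. C9 is attached to a stereocentre that carries a hydrogen and a methyl group in both members. The one changed group is the third substituent on that stereocentre, so it sits on the carbon next to C9 and on no reacting atom. In the cyclobutyl member it is a four-membered carbon ring, joined through one ring carbon. In the (methoxycarbonyl)methyl member it is a methylene bearing a methyl ester. Products: ethanol ends up as acetaldehyde in both, and each aldehyde ends up as its primary alcohol, with the former H8 on C9 and the former H5 on O7.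

Either member's barrier starts from the separated molecules; gaps of 1.0 kcal/mol or less are left uncalled; the barriers are given in electronic energy, all of them at B3LYP-D3(BJ)/def2-SVP; the geometries come from the gas phase for both media.

The cyclobutyl member comes to a barrier of 19.1 kcal/mol in the gas phase, the (methoxycarbonyl)methyl member to one of 19.9 kcal/mol: 0.8 kcal/mol apart, and so too close to call.

In a conductor-like polarizable continuum model of toluene the calculation gives 20.3 kcal/mol for the cyclobutyl member and 21.4 kcal/mol for the (methoxycarbonyl)methyl member; the gap is 1.1 kcal/mol, and the lower barrier is the cyclobutyl member's.

Going from the gas phase to the conductor-like model of toluene, the barrier of the cyclobutyl member moves by +1.2 kcal/mol, that of the (methoxycarbonyl)methyl member by +1.5 kcal/mol; the gap between the two, counted as the (methoxycarbonyl)methyl member's barrier less the cyclobutyl member's, changes from +0.8 kcal/mol to +1.1 kcal/mol, by 0.3 kcal/mol.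

Over 250 counted pairs, made of 226 reactions of this class, the median size of a barrier's move is 1.4 kcal/mol, that of a gap's move 0.2 kcal/mol; 0.5 kcal/mol or less is the move of eight gaps in ten; among the 136 pairs with a called gap in the gas phase the order is the same in the conductor-like model of toluene for 121, the other way round for none and too close to call for 15; this pair is one of those counted.

When a further pair of the class is taken up, the gap in the conductor-like model of toluene is usually found within 0.5 kcal/mol of the gap in the gas phase; a single barrier is another matter: its median move, 1.4 kcal/mol, is at least twice the gap's, 0.2 kcal/mol; none of these numbers says how accurate the continuum model is.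

This pair's own move of the gap, 0.3 kcal/mol, lies within the 0.5 kcal/mol that covers eight cases of ten; in the gas phase the two are too close to call; in the conductor-like model of toluene the cyclobutyl member has the lower barrier.

How often such an estimate holds was counted on some computed cases of the class; for further cases it may hold less often.

The gas-phase barriers are better taken from ωB97M-V/def2-TZVP, which on the same geometries gives 27.4 kcal/mol for the cyclobutyl member and 29.0 kcal/mol for the (methoxycarbonyl)methyl member.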